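Bonds to make and break, read off `c1ccc([N-:1][N+:7]#[CH:5])cc1.c1coc([C:2]#[N:3])n1>>c1ccc(-[n:1]2[n:7][cH:5][n:3][c:2]2-c2ncco2)cc1`: C5-N3 and N1-C2 are the new ones, and no pair of atoms comes apart outright. As drawn, from left to right, this step is a 1,3-dipolar cycloaddition of a nitrile imine to a cyano group.

Left side first. The nitrile imine `[CH:5]#[N+:7][N-:1]c1ccccc1` is a chain of three heavy atoms with N7 in the middle, C5 at one end and N1 at the other. As drawn, N1 has a formal minus charge and N7 a formal plus charge, with a triple bond between N7 and C5. C5 carries a hydrogen and N1 carries a phenyl group. Those two chain ends are the atoms that take the new bonds.

The partner `[N:3]#[C:2]c1ncco1` is an oxazole with a cyano group on one ring carbon. C2 is the cyano carbon, N3 is the cyano nitrogen, and the two are drawn with a triple bond. The oxazole ring is the substituent at C2.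

The right side is one molecule, `c1ccc(-[n:1]2[n:7][cH:5][n:3][c:2]2-c2ncco2)cc1`, a triazole: a five-membered ring with three nitrogens, N1, N7 and N3, and two carbons, C5 and C2. C5-N3 and N1-C2 are the two new bonds that close it. In one Kekulé drawing of the ring, C5-N7 and N3-C2 are both double bonds where the left side has triple bonds. The product is drawn with no formal charges. The phenyl and oxazole groups end up on neighbouring ring atoms, N1 and C2, which the new N1-C2 bond joins.

The level is B3LYP-D3(BJ)/def2-SVP in the gas phase, for geometries and harmonic frequencies too; the two reaction energies told here are taken between the separate, relaxed molecules of the two sides, as the product side's energy less the reactant side's; the class is one in which two molecules become one; 298.15 K, every species an ideal gas at 1 atm. A correction of +18.6 kcal/mol leads from this step's reaction energy of -82.4 kcal/mol in electronic energy to -63.8 kcal/mol in free energy. +14.3 kcal/mol is the entropy term by itself: two freely moving molecules have become one, which trades translation and rotation for vibration; beside the entropy term stands +4.3 kcal/mol of zero-point energy and thermal enthalpy. Whatever the class, over 22,021 computed steps in which two molecules become one, the largest with 28 non-hydrogen atoms, +18.1 kcal/mol is the median correction, and from +16.1 kcal/mol to +19.7 kcal/mol lie four in five; without a class to go by, the estimate is the electronic reaction energy plus 18.1 kcal/mol, give or take 2.0 kcal/mol. The margin is too narrow for some kinds of joining, though, whose correction is only about 15 kcal/mol. Within the class, over 63 counted steps, the correction has its median at +19.5 kcal/mol; +18.5 kcal/mol to +20.3 kcal/mol holds four of five; this step's own correction lies inside that range. With the class known, add 19.5 kcal/mol to a further step's electronic reaction energy to get the one in free energy, with a margin of 1.0 kcal/mol, as far as that range reaches from the median; the two margins come from how far the corrections scatter; the error of the level itself is in neither. For this step the count of molecules alone leads to -64.3 kcal/mol, the calculation to -63.8 kcal/mol: a gap of 0.5 kcal/mol, inside the count's margin of 2.0 kcal/mol. The class's rule on this step: -82.4 kcal/mol plus 19.5 kcal/mol gives -62.9 kcal/mol, 0.9 kcal/mol from the computed -63.8 kcal/mol, inside the class's margin of 1.0 kcal/mol; on this step the rule by the count of molecules is the closer of the two.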